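`CC1(C)C[CH:8](C)[C:4]1(N)[OH:1]`

Student: What does one extra methyl group on the carbon that takes up the hydrogen do to this ring opening?

Tutor: Look at the four reacting atoms: O1, H1, C8 and C4. At the transition state they form a ring of four atoms. In the reactant `CC1(C)C[CH:8](C)[C:4]1(N)[OH:1]`, C4 carries the hydroxyl group and the amino group and is bonded to C8 inside a four-membered carbon ring. In the product `CC(C)(C[CH2:8]C)[C:4](N)=[O:1]` that carbon ring is open. Read bond by bond: C8-C4 breaks, O1-H1 breaks, C8-H1 forms, and C4-O1 rises to a double bond.

The second reactant is `CC1(C)C[C:8](C)(C)[C:4]1(N)[OH:1]`, and its product is `CC(C)(C[CH:8](C)C)[C:4](N)=[O:1]`. The one change is on C8, where a hydrogen is replaced by a methyl group. C8 is itself a reacting atom, an end of both C8-C4 and C8-H1. What does that do to the barrier? How long are the bonds at C8 at each saddle point, and how far has each come?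

For the energies, barriers are counted from the reactant as the data set optimised it on its own; unless something else is named they are given in electronic energy, in the gas phase, at B3LYP-D3/TZVP. The energies are the RGD1 data set's own, at B3LYP-D3/TZVP; the set assigned each saddle point to its reaction with a trained classifier and reports no path followed from any of them at a DFT level; bond orders and charges are ours, at B3LYP-D3(BJ)/def2-SVP on the data set's geometries. Computed for the pair, from the hydrogen member to the methyl member the barrier in electronic energy at B3LYP-D3/TZVP in the gas phase (above the reactant as the data set optimised it on its own) goes up by 1.3 kcal/mol, from 55.3 kcal/mol to 56.6 kcal/mol.

Now the two saddle points, one bond at a time. For what follows, by bond order is meant the Wiberg bond order in the IAO basis, at B3LYP-D3(BJ)/def2-SVP on the data set's geometries. The changed group stands on C8. The bond to ask about next is C8-C4, the ring bond. In the optimised structures, C8-C4 at the transition state of the hydrogen member, 2.46 Å, is longer than that bond at the transition state of the methyl member, 2.39 Å. The other bond at C8 is the one to the hydrogen: C8-H1 at the transition state of the hydrogen member, 1.79 Å, is longer than that bond at the transition state of the methyl member, 1.74 Å. The hydrogen comes from O1, one atom further from the changed position, and there the share of its change in bond order that O1-H1 has made at the transition state of the hydrogen member, 30%, is smaller than that at the transition state of the methyl member, 36%.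

Which bond has come further within each member? For the hydrogen member, at the transition state of the hydrogen member, C8-C4 is further along than C8-H1, and C8-C4 is further along than O1-H1 at the transition state of the hydrogen member. For the methyl member, at the transition state of the methyl member, C8-H1 is less advanced than C8-C4, and at the transition state of the methyl member, O1-H1 is less advanced than C8-C4. On the remaining quantities, the two members are about the same in the O1-H1 distance, the share of its change in bond order that C8-H1 has made and the share of its change in bond order that C8-C4 has made, all at the transition state. As to position, the transition state is central in both members. For the two sides of the step, the reaction energy in electronic energy at B3LYP-D3/TZVP in the gas phase (between the molecules of the two sides, each as the data set optimised it on its own) for the hydrogen member, -31.3 kcal/mol, and that for the methyl member, -30.8 kcal/mol, are about the same.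

Does the C8-C4 distance at the transition state go along with the barrier here? In this pair the lower barrier in electronic energy at B3LYP-D3/TZVP in the gas phase goes with the longer C8-C4 distance at the transition state.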